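`C[C@@:1]1(c2ccco2)[CH:3]=[CH:4][C:9]1=O`

The question: how high is the barrier of the step below, and how far does that number differ from one level of theory to the next?

The reactant has a four-membered ring of C1, C3, C4 and C9. C1 carries a methyl group and a furan ring and stands between C3 and the carbonyl carbon C9, while C3 and C4 share the double bond of the ring. The reaction as drawn is `C[C@@:1]1(c2ccco2)[CH:3]=[CH:4][C:9]1=O>>C/[C:1](c1ccco1)=[CH:3]/[CH:4]=[C:9]=O`. The step drawn here, read from left to right, is an electrocyclic ring opening of a cyclobutenone to a vinylketene.

The bond that breaks is C9-C1, and the ring is gone with it. C3-C1 rises to a double bond, C4-C3 drops to a single bond, and C9-C4 rises to a double bond. In the product, a chain runs from C1, still bearing the methyl group and the furan ring, through C3 and C4 to C9, which keeps its oxygen.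

The saddle point and the minima on both sides were optimised at B3LYP-D3(BJ)/def2-SVP. The other two levels, B3LYP/6-31G(d) and ωB97X-D/def2-SVP, are single points on those geometries. What does going to each of these levels do to the barrier? How high is the barrier at each level, and what reaction energy belongs to each?

The setting, unless another is named: electronic energy, B3LYP-D3(BJ)/def2-SVP, the gas phase; a barrier is measured from the minimum at the reactant end of the path.

Take the shifts before the barriers themselves. For the first of the other two levels, going from B3LYP-D3(BJ)/def2-SVP to B3LYP/6-31G(d)//B3LYP-D3(BJ)/def2-SVP, in electronic energy in the gas phase, moves the barrier, counted from the minimum at the reactant end of the path, by 0.7 kcal/mol, which counts as about the same. For the second, going from B3LYP-D3(BJ)/def2-SVP to ωB97X-D/def2-SVP//B3LYP-D3(BJ)/def2-SVP, in electronic energy in the gas phase, raises the barrier, counted from the minimum at the reactant end of the path, by 6.2 kcal/mol.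

As for the height of the barrier itself, with the saddle point and the minima on both sides kept as optimised at B3LYP-D3(BJ)/def2-SVP, the barrier in electronic energy above the minimum at the reactant end of the path in the gas phase comes to 24.1 kcal/mol at B3LYP-D3(BJ)/def2-SVP, 24.8 kcal/mol at B3LYP/6-31G(d) and 30.3 kcal/mol at ωB97X-D/def2-SVP.

Now the energy of the whole step. The ring opening carries a -12.0 kcal/mol reaction energy in electronic energy between the minima at the two ends of the path at B3LYP-D3(BJ)/def2-SVP in the gas phase. Next stands a -10.4 kcal/mol reaction energy in electronic energy between the minima at the two ends of the path at B3LYP/6-31G(d)//B3LYP-D3(BJ)/def2-SVP in the gas phase. Last comes a -5.5 kcal/mol reaction energy in electronic energy between the minima at the two ends of the path at ωB97X-D/def2-SVP//B3LYP-D3(BJ)/def2-SVP in the gas phase.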